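I start from the drawing: `c1ccc([N-:3][N+:5]#[CH:4])cc1.c1coc(C[C:1]#[CH:6])n1>>c1ccc(-[n:3]2[n:5][cH:4][c:1](Cc3ncco3)[cH:6]2)cc1`. A phenyl ring sits on N3. N3 is bonded to N5, and N5 is bonded to C4, which carries one hydrogen. In the other molecule, C6 is the terminal alkyne carbon with its hydrogen. C1 is the inner alkyne carbon, and it bears a methylene group joined to an oxazole ring. Two bonds form, C4-C1 and N3-C6, and they close a new ring with the phenyl on N3 and the methylene group on C1.

The step drawn here, read from left to right, is a 1,3-dipolar cycloaddition of a nitrile imine to an alkyne.

What should the climb cost? The forecaster reasoned that the dipole would bend readily. The alkyne should need some bending as well. The forecaster judged that the oxazole ring would act as a spectator. And the far end of the step? The forecaster reasoned that two strong new bonds and the stabilisation of the new ring should make the step strongly exothermic.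

Now I need an energy. Here the level is ωB97M-V/def2-TZVP//B3LYP-D3(BJ)/def2-SVP in the gas phase, energies are told in electronic energy and a barrier is measured from the separated molecules, save where something else is named. The calculation gives a 7.3 kcal/mol barrier above the separated molecules, in electronic energy at ωB97M-V/def2-TZVP//B3LYP-D3(BJ)/def2-SVP in the gas phase. The blind forecast of 13.0 kcal/mol for the barrier in electronic energy above the separated molecules at ωB97M-V/def2-TZVP//B3LYP-D3(BJ)/def2-SVP in the gas phase turned out 5.7 kcal/mol too high.

That count begins with the two molecules apart. They can also meet first, and that is a second place to begin. From there I read a 14.8 kcal/mol barrier above the complex of the two partners, in electronic energy at ωB97M-V/def2-TZVP//B3LYP-D3(BJ)/def2-SVP in the gas phase. How far apart do the two zeros lie? Counted from the complex of the two partners the barrier in electronic energy at B3LYP-D3(BJ)/def2-SVP in the gas phase is 10.4 kcal/mol higher than counted from the separated molecules. One caution: in a basis of this size each partner borrows the other's basis functions once the two are close, which lowers the complex and the transition state by a few kcal/mol against the separated molecules (basis-set superposition).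

Next I hold the structures still and change only the method. Keeping the structures of the saddle point and of the minima on both sides as B3LYP-D3(BJ)/def2-SVP gave them, the barrier in electronic energy above the separated molecules in the gas phase is 3.2 kcal/mol at B3LYP-D3(BJ)/def2-SVP, 8.9 kcal/mol at M06-2X/def2-TZVP, 7.3 kcal/mol at ωB97X-D/6-311+G(d,p), 6.2 kcal/mol at ωB97X-D/def2-SVP and 7.3 kcal/mol at ωB97M-V/def2-TZVP. I take the shifts one by one. Set against B3LYP-D3(BJ)/def2-SVP, M06-2X/def2-TZVP//B3LYP-D3(BJ)/def2-SVP raises the barrier, counted from the separated molecules, by 5.7 kcal/mol; both barriers are in electronic energy in the gas phase. Then, set against B3LYP-D3(BJ)/def2-SVP, ωB97X-D/6-311+G(d,p)//B3LYP-D3(BJ)/def2-SVP raises the barrier, counted from the separated molecules, by 4.1 kcal/mol; both barriers are in electronic energy in the gas phase. Also, set against B3LYP-D3(BJ)/def2-SVP, ωB97X-D/def2-SVP//B3LYP-D3(BJ)/def2-SVP raises the barrier, counted from the separated molecules, by 3.0 kcal/mol; both barriers are in electronic energy in the gas phase.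

Now I surround the molecules with a continuum. At B3LYP-D3(BJ)/def2-SVP, in electronic energy, a conductor-like polarizable continuum model of acetonitrile in place of the gas phase raises the barrier, counted from the separated molecules, by 3.3 kcal/mol. I try the second model of that solvent. At B3LYP-D3(BJ)/def2-SVP, in electronic energy, the SMD (solvation model based on density) continuum model of acetonitrile in place of the gas phase raises the barrier, counted from the separated molecules, by 2.6 kcal/mol. I try the other solvent as well. At B3LYP-D3(BJ)/def2-SVP, in electronic energy, a conductor-like polarizable continuum model of toluene in place of the gas phase raises the barrier, counted from the separated molecules, by 1.8 kcal/mol.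

Where does the step lead? The step has a reaction energy that comes to -103.2 kcal/mol between the minima at the two ends of the path, in electronic energy at ωB97M-V/def2-TZVP//B3LYP-D3(BJ)/def2-SVP in the gas phase. The calculation also finds a reaction energy that comes to -98.4 kcal/mol between the minima at the two ends of the path, in electronic energy at B3LYP-D3(BJ)/def2-SVP in the gas phase. I then read a reaction energy that comes to -110.6 kcal/mol between the separate, relaxed molecules of the two sides, in electronic energy at ωB97M-V/def2-TZVP//B3LYP-D3(BJ)/def2-SVP in the gas phase. The blind forecast of -75.0 kcal/mol for the reaction energy in electronic energy between the separate, relaxed molecules of the two sides at ωB97M-V/def2-TZVP//B3LYP-D3(BJ)/def2-SVP in the gas phase turned out 35.6 kcal/mol too high.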